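`C#CC[C@@H:8]([C:5]#[CH:1])[OH:6]>>C#CC[CH:8]=[C:5]=[CH:1][OH:6]`

Drawn on the left is a secondary alcohol whose carbinol carbon bears a hydroxyl group, an ethynyl group and a propargyl chain; on the right the hydroxyl oxygen sits at the far end of an allene. O6-C1 forms and O6-C8 breaks, and the reacting atoms make a ring of four at the transition state.

Of the old bond between the hydroxyl oxygen and the carbinol carbon and the new bond between that oxygen and the terminal carbon of the ethynyl group, which has come furthest at the transition state?

Reactant end of the path, transition state, product end: in that order, the Wiberg orders (IAO basis, at B3LYP-D3(BJ)/def2-SVP) of the bonds that change: O6-C1 0.03, 0.62, 1.05; O6-C8 0.98, 0.61, 0.03; C5-C1 2.89, 2.06, 1.84; C8-C5 1.02, 1.17, 1.94.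

The hydroxyl oxygen O6 is the atom common to both bonds, and at the transition state O6-C1, which forms, has gone through 58% of its change in bond order, the most among the bonds that form or break, and O6-C8, which breaks, through 38%, the least.

Over the bonds that form or break (O6-C1 and O6-C8), and not over those that only change their order, the synchronicity at the transition state comes to 0.80; at 1 all of them would have gone through the same share of their change in bond order.

Again reactant end, transition state, product end of the path: the labelled atoms' IAO charges, at B3LYP-D3(BJ)/def2-SVP, in e: C1 -0.21, -0.05, 0.03; C5 -0.05, -0.33, -0.07; C8 0.10, 0.14, -0.14; O6 -0.52, -0.46, -0.46.

C5 is the inner carbon of the ethynyl group, joined to the carbinol carbon on one side and to the terminal alkyne carbon on the other, and it is drawn as the central carbon of the allene in the product. In the calculation, of the three places it is at the transition state that C5 is most negative: by 0.28 e against the reactant end of the path, by 0.26 e against the product end.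

C1 is the terminal alkyne carbon, which bears one hydrogen in the reactant and the hydroxyl group as well in the product. Computed for this atom, the largest shift toward positive charge among the labelled atoms on the way to the transition state is C1's: 0.16 e.

Reactant end of the path, transition state, product end: in that order, the sum of the Wiberg orders of the changing bonds that end at one atom: C5 (C5-C1 and C8-C5): 3.91, 3.23, 3.78, the transition state's the lowest of the three; C1 (O6-C1 and C5-C1): 2.92, 2.68, 2.89, the transition state's the lowest of the three.

Where a labelled atom with two or more changing bonds is more negative at the transition state than at either end of the path, the sum of these bonds' orders is lowest at the transition state, by 0.10 or more against both ends, in 95 of every 100 such atoms in the steps computed for this set as this one was, neither lowest nor highest by that much in 5, and highest in 0; C5 belongs to the 95 with the lowest sum at the transition state.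

For the passage of the hydroxyl group from the carbinol carbon across the four-membered ring to the alkyne terminus, the calculation gives a barrier in electronic energy above the minimum at the reactant end of the path at ωB97M-V/def2-TZVP//B3LYP-D3(BJ)/def2-SVP in the gas phase that comes to 66.8 kcal/mol.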